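In `C[C-:2]=[N+:3]=[C:5](C)O.C[CH3:9]>>C/[C:2](=[N:3]/[CH:5](C)O)[CH2:9]C`, the bonds to be made are C9-C2 and C5-H9, and the bond to be broken is C9-H9. In this step a carbon-carbon bond forms, a carbon-hydrogen bond forms, a carbon-hydrogen bond breaks and a carbon-nitrogen double bond becomes a single bond; the steps of its class, steps that start from two molecules, taken from a public data set and computed anew, all share this pattern of bonds between the same elements. For the class it counts which bonds change and which of them share an atom, nothing else in the molecules; no member has more than 10 non-hydrogen atoms. One reactant is an open chain of three heavy atoms, C2, N3 and C5, joined by two double bonds. C2 carries a methyl group and a formal negative charge, and it has no hydrogen. N3, the middle atom, carries a formal positive charge and bears nothing beyond its two double bonds. C5 carries a methyl group and a hydroxyl group, and it also has no hydrogen. The other reactant is ethane, a neutral molecule: C9 is one of its two carbons, bonded to the methyl carbon and to three hydrogens, and H9 is one of those three. The C9-H9 bond breaks, and the two fragments of ethane end up at opposite ends of the chain: the ethyl group forms the new C9-C2 bond, and H9 forms the new C5-H9 bond. C5-N3 drops to a single bond. In the neutral product, C2 bears the ethyl group beside its methyl group, and C5 is a saturated carbon bearing the former H9, its methyl group, its hydroxyl group and N3. Barriers from the separated molecules, in electronic energy, in the gas phase, on geometries optimised at B3LYP-D3(BJ)/def2-SVP. This step's barrier is 43.3 kcal/mol at M06-2X/def2-TZVP and 42.2 kcal/mol at ωB97M-V/def2-TZVP: it moves by -1.1 kcal/mol. Among the 78 steps of its class computed alike the median move is -1.2 kcal/mol; between -1.8 kcal/mol and -0.5 kcal/mol lie eight of ten: this step lies inside that span. For a next step of this class computed alike, add the class's median to its barrier at M06-2X/def2-TZVP and allow 0.7 kcal/mol either way for the barrier at ωB97M-V/def2-TZVP: in the class itself that held for eight of ten or more of the steps. Left as it stands, this step's 43.3 kcal/mol at M06-2X/def2-TZVP lies 1.1 kcal/mol from its barrier at ωB97M-V/def2-TZVP; the sum with the median, 42.1 kcal/mol, is 0.1 kcal/mol off, within the allowance. This step is one of the 78 steps counted.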